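I begin with the drawing: `c1(=O)c(OC)c(-c2ccccc2)oc2c3ccoc3c(OC[CH:8]=[CH2:4])[c:1]c12>>COc1c(oc2c3c(c4[c:1](c2c1=O)[C@@H:8]([CH2:4])CO4)occ3)-c1ccccc1`. C1 is a ring carbon with no hydrogen, and it carries the unpaired electron. One neighbour of C1 bears the ether oxygen of the allyl group. The other neighbour is a ring-fusion carbon next to the ring carbonyl. From that oxygen, a methylene leads to C8, and C8 is double-bonded to the terminal C4.

The step is an attack of an aryl radical on an allyl group that makes a five-membered ring.

I fix the bond changes now. C8-C1 forms. No bond breaks. C4-C8 turns into a single bond, and C4 carries the unpaired electron in the product.

What should the structures promise? The forecaster reasoned that the aryl radical would be very reactive and that its addition should have a small barrier. It thought the short tether would cost some energy to hold the alkene over the radical lobe. The forecaster judged that the ring substituents would roughly cancel. It reasoned that trading a weak alkene bond for a strong carbon-carbon single bond would give an early transition state. The forming bond should therefore stay long, though the forecaster argued that the tether would compress it somewhat.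

Now the transition state. The saddle point shows a C8-C1 distance of 2.37 Å at the saddle point and C4-C8 measuring 1.34 Å in the transition structure. As for that forming bond, the guess of 2.30 Å for C8-C1 is 0.07 Å shorter than the calculated value.

I set the other two pictures beside it. The reactant has a C4-C8 distance of 1.32 Å at the path's start. The product has C4-C8 measuring 1.49 Å at the end of the path and C8-C1 measuring 1.53 Å at the product end.

Now I need the height, and I fix the terms: the measure is gas-phase electronic energy, from the path's first minimum. Geometries and energies stem from OrbMol v2, which is a neural network potential. I commit to the number: the computation yields a barrier of 2.3 kcal/mol. The blind guess of 5.5 kcal/mol for the barrier lies 3.2 kcal/mol over the calculated value. One question remains, the energy of the whole step, and here I get a reaction energy of -34.4 kcal/mol between the path's two minima. The path was traced from a single initial conformer. The potential mimics ωB97M-V with def2-TZVPD.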